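`COc1cccc([N:4]=[N+:7]=[N-:1])c1.CO[C:9]#[CH:8]`

What sits where: N4 carries an aryl ring with a methoxy group meta to the azide, N1 is the free end of the azide, C9 bears a methoxy group through oxygen, and C8 bears the alkyne hydrogen. Drawn in full: `COc1cccc([N:4]=[N+:7]=[N-:1])c1.CO[C:9]#[CH:8]>>COc1cccc(-[n:4]2[n:7][n:1][c:9](OC)[cH:8]2)c1`. N4-C8 forms and N1-C9 forms in the same step. The product ring holds five atoms. As drawn, from left to right, this step is a 1,3-dipolar cycloaddition of an azide to an alkyne.

The forecaster reasoned that the methoxy group on C9 pushed electron density onto C8 and left C9 electrophilic. It mistook N1 for the nucleophilic end of the azide and N4 for the electrophilic end, though in an azide the substituted nitrogen is the nucleophilic end and the terminal nitrogen the electrophilic one. The forecaster concluded that this supposed charge matching should lower the barrier against an unactivated alkyne. It still expected a cost because the azide had to bend and the alkyne had to lose its linearity. The forecaster expected a reaction releasing energy because two pi bonds were traded for two sigma bonds and an aromatic ring formed. It also expected the methoxy group to stabilise the product further.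

One convention for what follows: unless the sentence names something else, read every energy as electronic energy at ωB97M-V/def2-TZVP on geometries from B3LYP-D3(BJ)/def2-SVP in the gas phase and every barrier as measured from the separated molecules. The calculation gives a barrier of 22.4 kcal/mol at ωB97M-V/def2-TZVP//B3LYP-D3(BJ)/def2-SVP in the gas phase, in electronic energy, above the separated molecules. The blind forecast of 24.0 kcal/mol for the barrier in electronic energy above the separated molecules at ωB97M-V/def2-TZVP//B3LYP-D3(BJ)/def2-SVP in the gas phase lies 1.6 kcal/mol over the calculated value and counts as a hit.

From where is the climb counted? Two partners offer two starting points: the separated molecules and the complex they form. The same saddle point also carries a barrier of 26.0 kcal/mol at ωB97M-V/def2-TZVP//B3LYP-D3(BJ)/def2-SVP in the gas phase, in electronic energy, above the complex of the two partners. Now the distance between the two starting points. Counted from the complex of the two partners the barrier in electronic energy at B3LYP-D3(BJ)/def2-SVP in the gas phase is 5.1 kcal/mol higher than counted from the separated molecules. The depth of the complex is no sharp number here: in a double-zeta basis close partners borrow each other's basis functions, and that lowers both the complex and the transition state by a few kcal/mol against the separated molecules.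

Next, the level of theory, with the geometries kept. On the geometries optimised at B3LYP-D3(BJ)/def2-SVP, the saddle point's and those of the minima on both sides, the barrier in electronic energy above the separated molecules in the gas phase comes to 15.7 kcal/mol at B3LYP-D3(BJ)/def2-SVP, 19.8 kcal/mol at B3LYP/6-31G(d), 22.2 kcal/mol at ωB97X-D/6-311+G(d,p) and 22.4 kcal/mol at ωB97M-V/def2-TZVP. Taken one at a time, going from B3LYP-D3(BJ)/def2-SVP to B3LYP/6-31G(d)//B3LYP-D3(BJ)/def2-SVP, in electronic energy in the gas phase, raises the barrier, counted from the separated molecules, by 4.1 kcal/mol. Likewise, going from B3LYP-D3(BJ)/def2-SVP to ωB97X-D/6-311+G(d,p)//B3LYP-D3(BJ)/def2-SVP, in electronic energy in the gas phase, raises the barrier, counted from the separated molecules, by 6.5 kcal/mol.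

Continuum solvent comes last. At B3LYP-D3(BJ)/def2-SVP, in electronic energy, a conductor-like polarizable continuum model of acetonitrile in place of the gas phase raises the barrier, counted from the separated molecules, by 2.1 kcal/mol, while at B3LYP-D3(BJ)/def2-SVP, in electronic energy, the SMD (solvation model based on density) continuum model of acetonitrile in place of the gas phase moves the barrier, counted from the separated molecules, by 0.6 kcal/mol: the two values count as about the same. Then the second solvent: at B3LYP-D3(BJ)/def2-SVP, in electronic energy, a conductor-like polarizable continuum model of toluene in place of the gas phase raises the barrier, counted from the separated molecules, by 1.2 kcal/mol, while at B3LYP-D3(BJ)/def2-SVP, in electronic energy, the SMD (solvation model based on density) continuum model of toluene in place of the gas phase moves the barrier, counted from the separated molecules, by 0.4 kcal/mol: the two values count as about the same.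

Now where the step leads. The path closes with a -75.9 kcal/mol reaction energy at ωB97M-V/def2-TZVP//B3LYP-D3(BJ)/def2-SVP in the gas phase, in electronic energy, between the minima at the two ends of the path. It also has a -73.6 kcal/mol reaction energy at B3LYP-D3(BJ)/def2-SVP in the gas phase, in electronic energy, between the minima at the two ends of the path. The step comes to a -80.1 kcal/mol reaction energy at ωB97M-V/def2-TZVP//B3LYP-D3(BJ)/def2-SVP in the gas phase, in electronic energy, between the separate, relaxed molecules of the two sides. The blind forecast of -58.0 kcal/mol for the reaction energy in electronic energy between the separate, relaxed molecules of the two sides at ωB97M-V/def2-TZVP//B3LYP-D3(BJ)/def2-SVP in the gas phase lies 22.1 kcal/mol over the calculated value.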